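The alkyne `C[C:2]#[C:3]CO` carries a methyl group on C2 and a hydroxymethyl group on C3, and its partner is the sulfine `Clc1cccc(/[CH:8]=[S+:1]/[O-:4])c1`, in which the aryl group sits on C8 and O4 is bonded to S1. The reaction as drawn is `Clc1cccc(/[CH:8]=[S+:1]/[O-:4])c1.C[C:2]#[C:3]CO>>C[C:2]1=[C:3](CO)[C@@H:8](c2cccc(Cl)c2)[S:1][O:4]1`. C8-C3 and O4-C2 form, C8-S1 drops to a single bond, C2-C3 drops from a triple to a double bond, and the product ring holds five atoms: C8, S1, O4, C2 and C3. The second member keeps the sulfine and the methyl group and replaces the hydroxymethyl group on C3 by a difluoromethyl group, as in `C[C:2]#[C:3]C(F)F`. The varied group stands directly on C3, an atom that gains a new bond, and next to C2, the atom that gains the other.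

The forecaster reasoned that O4 would act as the nucleophilic end of the dipole and that an electron-poor alkyne would be the better partner. It reasoned that a withdrawing group on C3 would polarise the triple bond and make C2 electrophilic. The difluoromethyl group was expected to withdraw strongly through its two fluorines and to bring the empty orbitals of the alkyne closer to the filled orbitals of the sulfine. The hydroxymethyl group was expected to do little to activate the triple bond. The forecaster concluded that the difluoromethyl member would have the lower barrier and guessed a gap between the two.

Unless something else is named, an energy here is an electronic energy at ωB97M-V/def2-TZVP on geometries from B3LYP-D3(BJ)/def2-SVP in the gas phase, and a barrier is counted from the complex of the two partners. The blind forecast that the difluoromethyl member would have the lower barrier holds: the barrier in electronic energy above the complex of the two partners at ωB97M-V/def2-TZVP//B3LYP-D3(BJ)/def2-SVP in the gas phase for the hydroxymethyl member, 23.9 kcal/mol, is higher than that for the difluoromethyl member, 21.4 kcal/mol. Going from one member to the other, the barrier in electronic energy above the complex of the two partners at ωB97M-V/def2-TZVP//B3LYP-D3(BJ)/def2-SVP in the gas phase of the difluoromethyl member lies 2.5 kcal/mol below that of the hydroxymethyl member. On the size of that gap, the blind forecast of 3.0 kcal/mol for the gap by which the difluoromethyl member would lie below the other, both barriers taken in electronic energy above the complex of the two partners at ωB97M-V/def2-TZVP//B3LYP-D3(BJ)/def2-SVP in the gas phase, came out 0.5 kcal/mol too large, which counts as a hit.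

The transition states come next, and with them the two new bonds: C8-C3, which ends on the carbon bearing the varied group, and O4-C2, which ends on its neighbour. The bond orders are of Wiberg's kind, in the IAO basis, at B3LYP-D3(BJ)/def2-SVP. At the saddle point of each member, the two members are about the same in the C8-C3 distance, the O4-C2 distance, the share of its change in bond order that C8-C3 has made and the share of its change in bond order that O4-C2 has made, all at the transition state. As for the position on the path, the transition state is early in both members. At the product end of the path, the reaction energy in electronic energy between the minima at the two ends of the path at ωB97M-V/def2-TZVP//B3LYP-D3(BJ)/def2-SVP in the gas phase for the hydroxymethyl member, -48.6 kcal/mol, is higher than that for the difluoromethyl member, -50.4 kcal/mol. The calculation also has a 17.5 kcal/mol barrier in electronic energy above the complex of the two partners at B3LYP-D3(BJ)/def2-SVP in the gas phase for the hydroxymethyl member. Beside it stands a 16.0 kcal/mol barrier in electronic energy above the complex of the two partners at B3LYP-D3(BJ)/def2-SVP in the gas phase for the difluoromethyl member.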